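As drawn in `CC(C)(C)/[CH:5]=[O+:2]/[BH-:4](C)C>>CC(C)(C)[CH2:5][O:2][B:4](C)C`, the reacting carbon C5 carries a tert-butyl group and one hydrogen of its own, and the reacting boron B4 carries two methyl groups and the hydrogen H4. As drawn, from left to right, this step is a hydride shift from boron to carbon in the Lewis adduct of a borane and a carbonyl compound. The reactant `C[BH-:4](C)/[O+:2]=[CH:5]/C(C)(C)C` is one neutral molecule with two formal charges: a plus on O2 and a minus on B4. O2 stands between the two reacting centres, double-bonded to C5 and single-bonded to B4. Boron has four bonds as drawn, to O2, to H4 and to the two methyl carbons. C5 has three neighbours: the quaternary carbon of the tert-butyl group, its own hydrogen and O2. That quaternary carbon bears three methyl groups and no hydrogen. H4 is the one atom that changes partner. The B4-H4 bond breaks and the H4-C5 bond forms. The C5-O2 bond drops to a single bond. The B4-O2 bond is drawn single on both sides of the arrow. No bond to the methyl groups on B4 or to the tert-butyl group on C5 changes as drawn. The product `C[B:4](C)[O:2][CH2:5]C(C)(C)C` carries no formal charges. Its new bond is H4-C5: C5 now bears two hydrogens, the tert-butyl group and O2, O2 is a neutral atom with two single bonds, and B4 bears three groups, the two methyls and O2. On geometries from B3LYP-D3(BJ)/def2-SVP throughout: electronic energies in the gas phase, with barriers from the reactant at its lowest located minimum. -0.8 kcal/mol: by so much this step's barrier moves from B3LYP-D3(BJ)/def2-SVP, 12.7 kcal/mol, to ωB97M-V/def2-TZVP, 11.9 kcal/mol. The class's own record, 120 steps computed alike: a median move of -1.8 kcal/mol, eight of ten from -2.6 kcal/mol to -0.8 kcal/mol: this step lies at the upper edge of that span. A next step of this class computed alike: its barrier at B3LYP-D3(BJ)/def2-SVP plus the class's median, give or take 1.0 kcal/mol, is what to expect at ωB97M-V/def2-TZVP: it held in eight of ten or more of these steps. On this step itself 12.7 kcal/mol with the median added gives 10.9 kcal/mol, 1.0 kcal/mol from the 11.9 kcal/mol at ωB97M-V/def2-TZVP: within that allowance; with nothing added the two barriers lie 0.8 kcal/mol apart; this step is one of the 120 steps counted.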